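As drawn, `[H]/[N:1]=[NH+:3]/[CH2-:8]` is a chain of three heavy atoms. N1 carries one hydrogen and is double-bonded to N3; N3 bears a hydrogen and the positive formal charge; the methylene carbon C8 at the other end bears the negative one. Its partner `O=[C:4](O)[CH3:6]` has the carboxyl carbon C4, with a carbonyl oxygen and a hydroxyl group on it, joined to the methyl carbon C6.

Which bonds must change to reach `O=[C:4](O)[NH:1][NH:3][CH2:8][CH3:6]`? The methyl group leaves the carboxyl carbon, so C6-C4 breaks. Two bonds form: C8-C6 is the new bond to the methyl carbon, and N1-C4 is the new bond to the carboxyl carbon. In the product the N1-N3 bond is drawn single, so N1-N3 drops to a single bond. The three-atom chain has been inserted between methyl and carboxyl.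

What shape does the saddle point take? The reacting atoms N1, N3, C8, C6 and C4 form a ring of five atoms there.

How high does this saddle point lie above the two molecules, and how does the answer depend on the level named? A convention comes before any energy: the level is B3LYP-D3(BJ)/def2-SVP in the gas phase and the energies are given in electronic energy, unless something else is named; a barrier is counted from the separated molecules.

At the level of the geometries themselves, the computed result is a barrier of 48.3 kcal/mol in electronic energy above the separated molecules at B3LYP-D3(BJ)/def2-SVP in the gas phase.

What does a single point with another level on these structures give? The calculation finds a barrier of 50.9 kcal/mol in electronic energy above the separated molecules at M06-2X/def2-TZVP//B3LYP-D3(BJ)/def2-SVP in the gas phase. Against the starting value, in electronic energy in the gas phase, the change from B3LYP-D3(BJ)/def2-SVP to M06-2X/def2-TZVP//B3LYP-D3(BJ)/def2-SVP raises the barrier, counted from the separated molecules, by 2.6 kcal/mol.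

And the third level? Here the step has a barrier of 50.7 kcal/mol in electronic energy above the separated molecules at ωB97M-V/def2-TZVP//B3LYP-D3(BJ)/def2-SVP in the gas phase. Set beside the geometries' own level, in electronic energy in the gas phase, the change from B3LYP-D3(BJ)/def2-SVP to ωB97M-V/def2-TZVP//B3LYP-D3(BJ)/def2-SVP raises the barrier, counted from the separated molecules, by 2.4 kcal/mol.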